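Which atoms of these two molecules end up joined to each other, and what does each molecule look like on either side of the arrow?

Start from the drawing and the groups at the reacting atoms: `C[C:6](=[O:2])[CH:1]=[C:5]=[O:10].FC(F)(F)/[N:3]=[CH:4]/c1ccccc1>>C[C:6]1=[CH:1][C:5](=[O:10])[N:3](C(F)(F)F)[C@H:4](c2ccccc2)[O:2]1`.

As drawn, from left to right, this step is a [4+2] cycloaddition of an alpha-oxoketene with an imine to a 2,3-dihydro-1,3-oxazin-4-one.

On the left stand two molecules. The alpha-oxoketene `C[C:6](=[O:2])[CH:1]=[C:5]=[O:10]` is a chain of four carbons: a methyl group sits on the ketone carbon C6, which carries O2; next comes C1, which bears one hydrogen; the chain ends at the ketene carbon C5, which carries O10. The imine `FC(F)(F)/[N:3]=[CH:4]/c1ccccc1` has a trifluoromethyl group on N3, while C4 bears a phenyl group and one hydrogen.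

On the right stands one molecule, `CC1=CC(=O)N(C(F)(F)F)[C@H](c2ccccc2)O1`, a six-membered ring of one oxygen, one nitrogen and four carbons.

Two bonds are new on the product side. O2-C4 forms between the ketone oxygen and the imine carbon. C5-N3 forms between the ketene carbon and the imine nitrogen. Three double bonds of the left side are gone: C4-N3 drops to a single bond, O2-C6 drops to a single bond, and C1-C5 drops to a single bond. C6-C1 rises to a double bond. In the product, C5 is the carbonyl carbon of an amide whose nitrogen N3 carries the trifluoromethyl group. C4 is a stereocentre, bonded to O2, N3, the phenyl group and one hydrogen, and it is drawn with one defined configuration.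

Electronic energies in the gas phase are used throughout; by reaction energy is meant the difference between the separate, relaxed molecules of the two sides; the two levels differ in how the energy is computed, not in the structures: the geometries are those of B3LYP-D3(BJ)/def2-SVP.

This step's reaction energy reads -32.5 kcal/mol at B3LYP-D3(BJ)/def2-SVP and -29.2 kcal/mol at ωB97M-V/def2-TZVP: the reaction energy shifts by +3.3 kcal/mol.

Over 40 counted steps of this class, the same change of level shifts the reaction energy by +5.5 kcal/mol in the median, by +2.3 kcal/mol to +6.3 kcal/mol in eight of ten; among those counted, this step lies inside that span.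

With a further step of this class in hand, add 5.5 kcal/mol to the value at B3LYP-D3(BJ)/def2-SVP, and the result estimates that step's reaction energy at ωB97M-V/def2-TZVP, give or take 3.2 kcal/mol, as far as that span reaches from the median; such a margin covers the move from one level to the other and says nothing of the error left at the second.

Worked on this step, -32.5 kcal/mol plus 5.5 kcal/mol makes -27.0 kcal/mol; the value computed at ωB97M-V/def2-TZVP is -29.2 kcal/mol; the two values lie 2.2 kcal/mol apart, inside the margin.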